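How high is the barrier when the aryl ring of this molecule swings past its pyrazole ring? Start with the drawing.

`c1[c:6]([n:2]([n:7]c1C)-[c:9]1[c:8]([CH3:4])cc(c[cH:3]1)Cl)C1[CH2:5]CN(CC1)C(=O)[C@@H]1CN(C[C@H]1c1ccc(F)cc1F)C(C)(C)C`

The moving part is N2-C9, the bond from a pyrazole nitrogen to a carbon of the aryl ring, which also carries a chlorine atom. The neural network potential OrbMol v2 gave structures and energies. The pyrazole ring carries a piperidine ring at C6, and the piperidine nitrogen leads on through a carbonyl group to a pyrrolidine ring bearing a tert-butyl group and a fluorinated phenyl ring. What happens here is a rotation around the bond linking two aromatic rings, through the flat form. Now for the atoms that matter. Of the four atoms beside the axis, C8 bears a methyl group, C3 bears a hydrogen, C6 bears a branched alkyl carbon and N7 is bare. In the flat form C6 lines up with C3, and N7 with C8. Before any numbers, here is the forecast made from the drawing alone.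

The forecaster reasoned that the start had to be strongly twisted, on the mistaken premise that the piperidine and methyl groups lie on the same side of the axis and would collide in any near-flat arrangement; they do so only when C6 is beside C8. Rings standing almost at right angles let them avoid each other, the forecaster thought, with the methyl group resting above the pyrazole face, though leftover conjugation and lone-pair attraction seemed likely to hold the twist a little short of perpendicular. The flat form on this path looked like the favourable pairing to the forecaster, with the large piperidine group meeting small H3, the methyl group meeting the lone pair of N7, and the much worse methyl-against-piperidine contact avoided. The forecaster also counted on the pyrazole ring splaying its substituents outward, which seemed to ease the crowding. Some strain still had to remain, the forecaster judged, as H3 presses against the piperidine methine and the H5 region, forcing that ring to turn and the bond angles to open. The methyl hydrogens, H4 among them, also meet N7, but the forecaster took that contact as mild and perhaps faintly attractive, with regained conjugation offsetting a little of the cost. All told, the forecaster committed to a moderate barrier.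

Time to check it against the calculation, shape first. The angle between the two ring planes moves from about 80° through 3° in the transition state to about 85°. For the twist at the start the forecast was 75°, about 5° too narrow. The torsion angle C6-N2-C9-C8 measures 177° at the transition state. Next come the contacts along the path. At the transition state, where C6 meets C3, H5···H3 is down to 1.88 Å. Where N7 passes C8, the nearest approach is N7···H4 at 2.48 Å. In the form it leaves the angle N2-C9-C8 is 119°, at the saddle point 123°, in the form it reaches 119°. N2-C9 stays at 1.43 Å throughout. The potential approximates ωB97M-V in def2-TZVPD. Now the energy. The measure is gas-phase electronic energy, from the starting minimum. The path crosses a saddle point 14.5 kcal/mol above the start. The path was traced from a single initial conformer. The guess for the barrier, 6.5 kcal/mol, was 8.0 kcal/mol too low. The end minus the start is 0.2 kcal/mol, too little to call one the lower. One last line for these notes. A second flat form, C6 beside C8, was left out.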